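Start with what the forecaster could see, and what it could not. It saw the open chain `C=C(C)/[CH:3]=[CH:2]/[CH:1]=[CH:9]\[CH:7]=[CH2:5]` and the ring `C=C(C)[C@H:3]1[CH2:5][CH:7]=[CH:9][CH:1]=[CH:2]1`, it was told which bonds change, and it knew the method and the medium. It saw no energy, no length and no bond order from the calculation.

What do the drawings alone tell you? C5 is a methylene end, and C3 carries the isopropenyl group. In the product these two atoms are joined, so C5-C3 forms and a six-membered ring closes. Along the chain, C5-C7, C9-C1 and C2-C3 each drop to a single bond. C7-C9 and C1-C2 each rise to a double bond. Nothing breaks.

How did the forecaster get from there to its guesses? The forecaster reasoned that the barrier of such a closure would come from lost conjugation and from the cost of bending the chain into a ring shape. It expected the isopropenyl group to stabilise the open chain by extending its conjugation, and it expected this to raise the barrier a little. For C5-C3 the forecaster pictured a contact that would be longer than a normal single bond yet would already overlap substantially. The forecaster judged that bond to be roughly midway in its making, and it concluded that the saddle point would look neither like the chain nor like the ring.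

Now to the calculation, and you begin with geometry. Where do the two ends stand at the top of the path? The optimised saddle point has C5-C3 measuring 2.29 Å at the transition state, and it shows a single imaginary frequency of 487i cm-1. For that distance, the blind forecast of 2.18 Å for C5-C3 at the transition state was 0.11 Å too short, which counts as a hit. At the far side of the path the ring has C5-C3 measuring 1.55 Å at the product end of the path.

Next you want the height of the climb, and a convention comes in front of it: unless something else is named, an energy here is an enthalpy at B3LYP-D3(BJ)/def2-SVP in the gas phase, and a barrier is counted from the reactant at its lowest located minimum. The closure of the ring costs a barrier of 29.5 kcal/mol in enthalpy above the reactant at its lowest located minimum at B3LYP-D3(BJ)/def2-SVP in the gas phase. The blind forecast of 30.0 kcal/mol for the barrier in enthalpy above the reactant at its lowest located minimum at B3LYP-D3(BJ)/def2-SVP in the gas phase was 0.5 kcal/mol too high, which counts as a hit. For the step as a whole the calculation finds a reaction energy of -7.4 kcal/mol in enthalpy between the separate, relaxed molecules of the two sides at B3LYP-D3(BJ)/def2-SVP in the gas phase.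

How far have the bonds come at the saddle point? One definition is needed here: by bond order is meant the Wiberg bond order in the IAO basis, by charge the IAO charge. The new contact shows a bond order of 0.39 for C5-C3 at the transition state, and C5-C3 has made 39% of its change in bond order. Around the carbon chain you meet a bond order of 1.47 for C5-C7, a bond order of 1.44 for C7-C9 and a bond order of 1.39 for C9-C1. The remaining two links show a bond order of 1.48 for C1-C2 and a bond order of 1.38 for C2-C3. As for the course of these changes, along the path the bonds change in one stage. On the position of the saddle point along the path, the blind forecast that the transition state would be central does not hold: the saddle point is early.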